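`O=[c:1]1[o:8][n:2][c:7](-[c:5]2ccc(-c3ccccc3)o2)[o:3]1>>O=[C:1]=[O:8].c1ccc(-c2cc[c:5]([N:2]=[C:7]=[O:3])o2)cc1`

`O=[c:1]1[o:8][n:2][c:7](-[c:5]2ccc(C(F)(F)F)o2)[o:3]1>>O=[C:1]=[O:8].FC(F)(F)c1cc[c:5]([N:2]=[C:7]=[O:3])o1`

The two reactions shown share their class: either one, taken from left to right as drawn, is a loss of carbon dioxide from a dioxazolone to an isocyanate (the Lossen type).

Both the phenyl member and the trifluoromethyl member start from one kind of five-membered ring, made of C1, O8, N2, C7 and O3, in which C1 carries an exocyclic oxygen atom and C7 carries a furan ring through the furan carbon C5. On the right-hand side of each reaction stand two molecules. One is carbon dioxide, built from C1, O8 and the exocyclic oxygen. The other is a furan with an isocyanate group at C5, in the atom sequence C5, N2, C7, O3. The five-membered ring is gone from the right-hand side. The new bond is C5-N2, which places nitrogen on the furan carbon. Three bonds of the left-hand side are lost: C5-C7, N2-O8 and C1-O3. C7-O3 rises to a double bond, as does O8-C1, so C7 and C1 each carry two double bonds on the right-hand side. The two members differ in one group: phenyl in the phenyl member, trifluoromethyl in the trifluoromethyl member. This group sits on the second furan carbon bonded to the furan oxygen, which is neither an atom whose bonds change nor a neighbour of one. On both sides of each reaction it stands further off, with the furan oxygen between its carbon and C5, and C5 carries C7 on the left and N2 on the right.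

Structures are not part of the comparison: reactants and products are those optimised at B3LYP-D3(BJ)/def2-SVP for both levels; two reaction energies within 1.0 kcal/mol of each other are too close to call; otherwise the more negative one is named as the lower; the reaction energies compared are electronic ones, for the gas phase; both reaction energies are defined alike: the difference between the separate, relaxed molecules of the two sides, with the left-hand side subtracted. At B3LYP-D3(BJ)/def2-SVP the phenyl member shows a reaction energy of -42.5 kcal/mol, the trifluoromethyl member one of -45.2 kcal/mol; the trifluoromethyl member's reaction energy is the lower of the two, by 2.7 kcal/mol. The phenyl member has a reaction energy of -39.6 kcal/mol at ωB97M-V/def2-TZVP, the trifluoromethyl member one of -42.4 kcal/mol: the trifluoromethyl member is lower in reaction energy by 2.8 kcal/mol. The difference, the trifluoromethyl member's reaction energy less the phenyl member's, is itself a reaction energy: that of a formal exchange, the trifluoromethyl member's reaction run forwards and the phenyl member's run backwards. Between B3LYP-D3(BJ)/def2-SVP and ωB97M-V/def2-TZVP the shifts in reaction energy are +2.9 kcal/mol for the phenyl member, +2.8 kcal/mol for the trifluoromethyl member; with its sign, the difference is -2.7 kcal/mol before and -2.8 kcal/mol after the change, 0.1 kcal/mol apart. For this class the count runs over 269 pairs, which draw on 190 reactions: a reaction energy shifts by 3.2 kcal/mol in the median, a difference by 0.2 kcal/mol (sizes only); eight in ten differences change by 0.4 kcal/mol at most; ranking is possible at B3LYP-D3(BJ)/def2-SVP for 104 pairs: at ωB97M-V/def2-TZVP the ranking comes out the same in 98, opposite in none, too close to call in 6; this pair was itself counted. In the case of one more pair from this class, the difference at ωB97M-V/def2-TZVP can be put equal to the one at B3LYP-D3(BJ)/def2-SVP, a rule that is off by 0.4 kcal/mol or less eight times out of ten; the ranking is kept in 98 of 104 ranked pairs; single reaction energies are shifted at least twice as much, 3.2 kcal/mol against 0.2 kcal/mol in the median; the 0.4 kcal/mol reflects how the differences scatter, not how accurate either level is. This pair: a change of 0.1 kcal/mol in the difference, within the 0.4 kcal/mol that covers eight pairs in ten; at B3LYP-D3(BJ)/def2-SVP as at ωB97M-V/def2-TZVP, the lower reaction energy belongs to the trifluoromethyl member.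

How often such an estimate holds was counted on some computed cases of the class; for further cases it may hold less often.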